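Bonds to break in `COc1ccc(-[c:4]2[n:3][n:7](C)[c:9](=O)[o:8]2)cc1>>COc1ccc([C:4]#[N+:3][N-:7]C)cc1.O=[C:9]=[O:8]`: C4-O8 and N7-C9. As drawn, from left to right, this step is a loss of carbon dioxide from a 1,3,4-oxadiazol-2(3H)-one to a nitrile imine.

Every atom pair that changes is already bonded in the reactant, so the step makes no bond between atoms that start apart. Note to self: get the ring straight. The reactant `COc1ccc(-[c:4]2[n:3][n:7](C)[c:9](=O)[o:8]2)cc1` has a five-membered ring, read round as C4, N3, N7, C9, O8 and back to C4. C4 is the ring carbon carrying the aryl group, a benzene ring with a methoxy group para to the point of attachment. N3 carries no substituent and no hydrogen. N7 carries the methyl group. C9 is the carbonyl carbon, so it has an exocyclic oxygen on top of its ring bonds to N7 and O8. O8 is the ring oxygen, flanked by C4 and C9.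

Breaking C4-O8 and N7-C9 opens the ring at two places and leaves two fragments: O8 and C9 with its exocyclic oxygen on one side, and C4, N3 and N7 with their substituents on the other. On the small fragment, C9-O8 rises to a double bond, and C9 now bears two doubly bonded oxygens: that is carbon dioxide, `O=C=O`. In the other product, `C[N-:7][N+:3]#[C:4]c1ccc(OC)cc1`, C4-N3 is drawn as a triple bond, N3 bears a formal positive charge, and N7, bonded to N3 and the methyl group, bears a formal negative charge. The aryl group stays on C4 throughout.

Electronic energies in the gas phase, barriers from the reactant at its lowest located minimum; both levels on geometries from B3LYP-D3(BJ)/def2-SVP. This step's barrier is 53.3 kcal/mol at B3LYP-D3(BJ)/def2-SVP and 49.8 kcal/mol at B3LYP-D3(BJ)/def2-TZVP: it moves by -3.5 kcal/mol. Among the 54 steps of its class computed alike the median move is -2.6 kcal/mol; between -3.3 kcal/mol and -2.5 kcal/mol lie eight of ten: this step lies under the lower end of that span. The barrier at B3LYP-D3(BJ)/def2-SVP with the class's median added came within 0.7 kcal/mol of the barrier at B3LYP-D3(BJ)/def2-TZVP in eight of ten or more of these steps: allow for as much on a next step of the class. For this step the sum is 50.7 kcal/mol and the barrier at B3LYP-D3(BJ)/def2-TZVP 49.8 kcal/mol: 0.9 kcal/mol apart, outside the allowance; with nothing added the two barriers lie 3.5 kcal/mol apart; this step is itself among the 54 steps counted. On the same geometries the more reliable ωB97M-V/def2-TZVP gives this step a barrier of 58.7 kcal/mol.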